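The phenyl member is `C[C:5]1(C)[O:7][CH:1]=[C:4]1c1ccccc1>>C[C:5](C)=[C:4](c1ccccc1)[CH:1]=[O:7]` and the propanoyl member is `CCC(=O)[C:4]1=[CH:1][O:7][C:5]1(C)C>>CCC(=O)[C:4]([CH:1]=[O:7])=[C:5](C)C`. Taken from left to right as drawn, the one reaction is a four-electron ring opening of a 2H-oxete and so is the other.

Both reactions share the same four reacting atoms, C1, C4, C5 and O7, and the same change among them. On the left-hand side of each stands a four-membered ring: O7 is bonded to C1 and to C5, C1 is double-bonded to C4, and C4 is bonded to C5, which carries two methyl groups. On the right-hand side of each stands an open chain with an aldehyde group at C1. The O7-C5 bond breaks, and the ring is gone. The O7-C1 bond rises to a double bond. The C4-C5 bond rises to a double bond. The C1-C4 bond drops to a single bond. The one group that is changed is the group on C4. In the phenyl member it is a phenyl ring, bonded through a ring carbon. In the propanoyl member it is a propanoyl group, bonded through its carbonyl carbon. On both sides of each reaction this group sits directly on C4, an atom whose bonds change, and C1 and C5 are the neighbours of C4 in those bonds.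

A difference of 1.0 kcal/mol or less is too close to call; above that, the lower reaction energy is the more negative or less positive one; structures are not part of the comparison: reactants and products are those optimised at B3LYP-D3(BJ)/def2-SVP for both levels; for both members the reaction energy is taken between the reactant and the product, each at its lowest located minimum, right-hand side less left-hand side; neither the kind of energy nor the medium changes: each number is an electronic reaction energy in the gas phase. Taken at M06-2X/def2-TZVP, the reaction energy is -16.5 kcal/mol in the phenyl member's case and -13.4 kcal/mol in the propanoyl member's: the phenyl member is lower in reaction energy by 3.1 kcal/mol. At ωB97M-V/def2-TZVP the phenyl member shows a reaction energy of -16.7 kcal/mol, the propanoyl member one of -12.9 kcal/mol: a difference of 3.8 kcal/mol, and the phenyl member lies lower. On paper, the propanoyl member's reaction forwards and the phenyl member's backwards add up to an exchange, whose energy is the propanoyl member's reaction energy less the phenyl member's. Putting ωB97M-V/def2-TZVP in place of M06-2X/def2-TZVP shifts the phenyl member's reaction energy by -0.2 kcal/mol and the propanoyl member's by +0.5 kcal/mol; the difference reads +3.1 kcal/mol at M06-2X/def2-TZVP and +3.8 kcal/mol at ωB97M-V/def2-TZVP and so changes by 0.7 kcal/mol. Within the class (368 counted pairs from 264 reactions), a pair's difference changes by a median of 0.4 kcal/mol, against 0.3 kcal/mol for a reaction energy alone, both as sizes; in eight pairs out of ten the change is 0.8 kcal/mol or less; of 296 pairs with a lower member at M06-2X/def2-TZVP, that member is still the lower at ωB97M-V/def2-TZVP in 280, the other one in none, and the call is too close in 16; this pair was itself counted. For one more pair from the class, no correction is applied: the difference at M06-2X/def2-TZVP is taken over at ωB97M-V/def2-TZVP, and eight times out of ten that misses by 0.8 kcal/mol or less; the lower member stays the lower in 280 of 296 pairs that can be ranked; here the difference is no steadier than a single reaction energy, whose median shift is 0.3 kcal/mol against 0.4 kcal/mol; agreement between the two settings is counted; the accuracy of either level is a separate matter. This pair's own difference changes by 0.7 kcal/mol between the two settings, within the rule's 0.8 kcal/mol; the ranking is the same both times: the phenyl member lies lower at M06-2X/def2-TZVP and at ωB97M-V/def2-TZVP.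

How often such an estimate holds was counted on some computed cases of the class; for further cases it may hold less often.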